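`CC(=O)c1ccc([C@H:1]2[CH:6]=[CH:3][CH2:5][S@@:2](=O)[O:7]2)cc1`

Start with what hangs on the ring, the way you would read any structure before planning a reaction. C1 carries one hydrogen and a benzene ring, and that benzene ring has an acetyl group at the para position. C1 is also bonded to the ring oxygen O7 and to C6. C6 and C3 share the ring's carbon-carbon double bond, so C1 is a benzylic carbon that also sits right next to an alkene. C3 is joined to the methylene carbon C5, and C5 is bonded to the sulfur S2. S2 has three neighbours: C5, the ring oxygen O7 and an oxygen outside the ring. The ring as drawn holds six atoms: four carbons, one sulfur and one oxygen.

The step to follow is `CC(=O)c1ccc([C@H:1]2[CH:6]=[CH:3][CH2:5][S@@:2](=O)[O:7]2)cc1>>CC(=O)c1ccc(/[CH:1]=[CH:6]/[CH:3]=[CH2:5])cc1.O=[S:2]=[O:7]`. The step drawn here, read from left to right, is a retro-hetero-Diels-Alder loss of sulfur dioxide from a sultine to a diene.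

Now compare the two sides of that drawing. Two ring bonds break, C5-S2 and C1-O7. On the carbon side, C6-C1 rises to a double bond and C5-C3 rises to a double bond, while C3-C6 drops to a single bond. On the sulfur side, O7-S2 rises to a double bond, and S2 leaves with both of its oxygens. The benzene ring and its acetyl group stay on C1 and are drawn alike on both sides.

For the numbers along the way, the charges are IAO charges and the bond orders are of Wiberg's kind, in the IAO basis. For the energies, unless something else is named, an energy here is an electronic energy at B3LYP-D3(BJ)/def2-SVP in the gas phase, and a barrier is counted from the minimum at the reactant end of the path.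

The two bonds to watch are C5-S2 and C1-O7. At 2% of the stretch of the path in which the bonds change the electronic energy at B3LYP-D3(BJ)/def2-SVP in the gas phase is 4.5 kcal/mol above the minimum at the reactant end of the path, with C5-S2 at 1.91 Å (bond order 0.78), C1-O7 at 1.47 Å (0.88).

Where on the path does the transition state lie? The transition state lies at 40% of the stretch of the path in which the bonds change. Judged by how far the bond changes have come, the transition state is central.

How high is the climb to it? The calculation finds a barrier in electronic energy above the minimum at the reactant end of the path at B3LYP-D3(BJ)/def2-SVP in the gas phase that comes to 16.6 kcal/mol, and beside it a barrier in electronic energy above the minimum at the reactant end of the path at ωB97M-V/def2-TZVP//B3LYP-D3(BJ)/def2-SVP in the gas phase that comes to 20.0 kcal/mol. The path runs in one stage.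

Back to C5-S2 and C1-O7 once more. At 75% of the stretch of the path in which the bonds change the electronic energy at B3LYP-D3(BJ)/def2-SVP in the gas phase is 10.0 kcal/mol above the minimum at the reactant end of the path, with C5-S2 at 2.55 Å (bond order 0.17), C1-O7 at 2.37 Å (0.10). At 75% of that stretch the path is not yet at its end: the energy there lies 5.7 kcal/mol above the minimum at the product end of the path. The calculation gives a reaction energy of 4.3 kcal/mol in electronic energy between the minima at the two ends of the path at B3LYP-D3(BJ)/def2-SVP in the gas phase.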